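Exam question: what barrier does the step `C/[CH:4]=[CH:2]\[CH:7]=[CH2:8].C/[N:3]=[CH:6]/C1OCCO1>>C[C@H:4]1[CH:2]=[CH:7][CH2:8][N:3](C)[C@H:6]1C1OCCO1` have at each level of theory applied to one set of structures?

The diene `[CH2:8]=[CH:7]/[CH:2]=[CH:4]\C` is a chain that runs C4, C2, C7, C8. C4 carries a methyl group, and C8 is a methylene end with no substituent. In the partner `C/[N:3]=[CH:6]/C1OCCO1`, N3 carries a methyl group, and C6 carries a five-membered ring with two oxygen atoms, attached through the carbon between those oxygens. C4-C6 forms and C8-N3 forms, so a ring of six atoms closes in the product, with the methyl group and the oxygen ring on neighbouring carbons. C2-C7 rises to a double bond, C4-C2 and C7-C8 each drop to a single bond, and C6-N3 drops to a single bond. The step drawn here, read from left to right, is a hetero-Diels-Alder reaction of a diene with a heterodienophile.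

The saddle point and the minima on both sides were optimised at B3LYP-D3(BJ)/def2-SVP, and each other level is a single point on those geometries. At the saddle point the reacting atoms form a ring of six atoms, and the transition state is exo. How high is the barrier at the geometry's own level, and what reaction energy belongs to it? What do the other levels give on the same structures, and how far does each barrier stand from the first?

Energies are given in electronic energy at B3LYP-D3(BJ)/def2-SVP in the gas phase and a barrier is counted from the separated molecules, unless something else is named. The calculation gives a 21.8 kcal/mol barrier at B3LYP-D3(BJ)/def2-SVP in the gas phase, in electronic energy, above the separated molecules. The step carries a reaction energy of -34.3 kcal/mol at B3LYP-D3(BJ)/def2-SVP in the gas phase, in electronic energy, between the separate, relaxed molecules of the two sides.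

The first single point keeps the basis set of the geometry's own level. It yields a 35.2 kcal/mol barrier at B3LYP/def2-SVP//B3LYP-D3(BJ)/def2-SVP in the gas phase, in electronic energy, above the separated molecules. For the step as a whole it yields a reaction energy of -23.6 kcal/mol at B3LYP/def2-SVP//B3LYP-D3(BJ)/def2-SVP in the gas phase, in electronic energy, between the separate, relaxed molecules of the two sides. With B3LYP-D3(BJ)/def2-SVP as the reference, B3LYP/def2-SVP//B3LYP-D3(BJ)/def2-SVP gives a barrier, counted from the separated molecules, that is 13.4 kcal/mol higher, in electronic energy in the gas phase.

The second single point changes both the functional and the basis set. This time the saddle point stands at a 29.4 kcal/mol barrier at ωB97X-D/6-311+G(d,p)//B3LYP-D3(BJ)/def2-SVP in the gas phase, in electronic energy, above the separated molecules. The step as a whole comes with a reaction energy of -34.4 kcal/mol at ωB97X-D/6-311+G(d,p)//B3LYP-D3(BJ)/def2-SVP in the gas phase, in electronic energy, between the separate, relaxed molecules of the two sides. With B3LYP-D3(BJ)/def2-SVP as the reference, ωB97X-D/6-311+G(d,p)//B3LYP-D3(BJ)/def2-SVP gives a barrier, counted from the separated molecules, that is 7.6 kcal/mol higher, in electronic energy in the gas phase.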